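I put the step down as drawn: `C=C(C)[C@]1([OH:7])C[C@@]2(C)C(=C[C@H]1O)C=CC(=O)[C@@H]2C.CC(C)[C:9](=O)[n+:6]1ccc(N2CCCC2)cc1.CC(=O)[O-:2]>>C=C(C)[C@]1([O:7][C:9](=O)C(C)C)C[C@@]2(C)C(=C[C@H]1O)C=CC(=O)[C@@H]2C.CC(=O)[OH:2].c1c[n:6]ccc1N1CCCC1`. The forecaster was shown the structures, the bonds that change, the method and the questions, and no number. The forecaster pictured O7 as a powerful alkoxide-like nucleophile facing a very electrophilic carbonyl at C9. The forecaster expected a tight ion pair on the reactant side, with the acetate close to the positively charged ring. It reasoned that this pair would be strongly stabilised in the gas phase. That should cost some barrier, because the acetate would have to give up part of its contact with the cation. The forecaster argued that charge would remain paired at the transition state. It judged that the pyrrolidine group would make the pyridinium a somewhat poorer acylating agent. The forecaster reasoned that the tertiary O7 and the branched isopropyl group on the acyl carbon should raise the barrier further. It guessed a single value for that barrier.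

The forecaster then turned to the geometry. It mistakenly expected the pyrrolidine group to leave C9-N6 long and weak in the reactant, whereas this π donor shortens and strengthens that bond. It expected C9-N6 to stretch moderately as the carbonyl pyramidalised. The forecaster reasoned that O7-C9 should be fairly long at the transition state. It argued that the strong alkoxide character and the good leaving group should favour a slightly early tetrahedral geometry. It guessed one length for each of these two bonds.

Now I read the drawn structures myself. In the reactants C9 is bonded to N6 of the ring cation, O7 carries H7, and the acetate has its negative charge on O2. In the products O7 is bonded to C9, the former H7 is bonded to O2, and N6 is a neutral ring nitrogen. So O7-C9 forms, H7-O2 forms, C9-N6 breaks and O7-H7 breaks.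

As drawn, the step is an acyl transfer from an acyl pyridinium ion to an alcohol, with a carboxylate taking the proton.

Energies and structures are those of OrbMol v2 (a neural network potential). The potential was fitted to ωB97M-V/def2-TZVPD. A small network taught on related steps at the potential's target DFT level corrected each electronic energy. Gas-phase electronic energy is meant, counted from the path's first minimum; at the reactant end the molecules form a single complex.

I commit to the height now. The calculation arrives at a barrier that comes to 15.2 kcal/mol, and the blind guess of 14.0 kcal/mol for the barrier lies 1.2 kcal/mol under the calculated value. Next comes an energy change of -14.4 kcal/mol from one end of the path to the other, the products staying together as one complex. The barrier counts from a single arrangement and conformer of the partners, and a lower one is not ruled out.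

Then the proton. The reactants have an O7-H7 distance of 1.00 Å at the start of the path. The transition state shows O7-H7 measuring 1.28 Å at the saddle point and an H7-O2 distance of 1.16 Å at the saddle point. The products have H7-O2 at 1.01 Å at the end of the path.

I want bond orders too. GFN2-xTB yielded the Wiberg bond orders. For the proton, the saddle point carries O7-H7 with a bond order of 0.33 at the saddle point and H7-O2 with a bond order of 0.49. The two bonds at C9 carry O7-C9 with a bond order of 0.38 and C9-N6 with a bond order of 0.83.

Now the new carbon-oxygen bond. The computed saddle point has an O7-C9 length of 1.91 Å at the saddle point, and the guess of 1.80 Å for O7-C9 is 0.11 Å shorter than the calculated value. The product has O7-C9 measuring 1.34 Å at the path's end.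

One bond remains, the one to the ring nitrogen. The reactants have C9-N6 at 1.46 Å in the path's first minimum. The transition state shows C9-N6 at 1.53 Å in the transition structure, and the guess of 1.70 Å for C9-N6 is 0.17 Å longer than the calculated value. Zero-point energy is not part of the electronic energies, while a hydrogen moves in this step. Not drawn is a hydrogen bond at all three points, from a hydroxyl hydrogen that stays on its atom to a carbonyl oxygen (one bond from C9). A hydrogen bond that is not drawn joins the former H7 to N6 at the end. The path ends with the pyridine off the carbon, and a shallow adduct in between cannot be ruled out at the reference level.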